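Let's start with the bonds. In `C[N:3]1[C:7](=O)[CH2:1][C@H:2]1c1c(F)c(F)c(F)c(F)c1F` we have a four-membered ring of N3, C7, C1 and C2, with a methyl group on N3, a carbonyl at C7, a methylene at C1 and the pentafluorophenyl group on C2. Two ring bonds have to break: C1-C7 and C2-N3. The other two ring bonds stay, and each changes its order. C1-C2 rises to a double bond, which gives us the alkene `C=Cc1c(F)c(F)c(F)c(F)c1F`. N3-C7 rises to a double bond, which gives us the isocyanate `CN=C=O`. As drawn, from left to right, this step is a [2+2] cycloreversion of a beta-lactam to an alkene and an isocyanate.

We have one saddle point for this step, and we take its geometry from B3LYP-D3(BJ)/def2-SVP. The saddle point and the minima on both sides are optimised there, and every other level on our board is a single point on those geometries. How far does the barrier differ from one level to another for this saddle point? Which way does each change of level take it? And what happens to the reaction energy?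

Before any energy goes on the board, a word on how we count: barriers are counted from the reactant at its lowest located minimum; unless something else is named they are given in electronic energy, in the gas phase, at B3LYP-D3(BJ)/def2-SVP.

We take the shifts one at a time, and we stay with one functional across its basis sets before we turn to another. In electronic energy in the gas phase, the change from B3LYP-D3(BJ)/def2-SVP to B3LYP/6-31G(d)//B3LYP-D3(BJ)/def2-SVP lowers the barrier, counted from the reactant at its lowest located minimum, by 2.8 kcal/mol (this shift includes the effect of dropping the dispersion correction). We turn to the next name on the board. In electronic energy in the gas phase, the change from B3LYP-D3(BJ)/def2-SVP to M06-2X/6-31G(d)//B3LYP-D3(BJ)/def2-SVP raises the barrier, counted from the reactant at its lowest located minimum, by 7.5 kcal/mol. Now we keep that name and change the basis set. In electronic energy in the gas phase, the change from B3LYP-D3(BJ)/def2-SVP to M06-2X/def2-TZVP//B3LYP-D3(BJ)/def2-SVP raises the barrier, counted from the reactant at its lowest located minimum, by 5.3 kcal/mol. Two names remain, and we take them in turn. In electronic energy in the gas phase, the change from B3LYP-D3(BJ)/def2-SVP to PBE0-D3(BJ)/def2-SVP//B3LYP-D3(BJ)/def2-SVP raises the barrier, counted from the reactant at its lowest located minimum, by 6.9 kcal/mol. We write up the remaining one beneath it. In electronic energy in the gas phase, the change from B3LYP-D3(BJ)/def2-SVP to ωB97M-V/def2-TZVP//B3LYP-D3(BJ)/def2-SVP raises the barrier, counted from the reactant at its lowest located minimum, by 5.9 kcal/mol.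

Now for the barriers themselves, in that order, with the geometry's own level at the head. The barrier in electronic energy above the reactant at its lowest located minimum in the gas phase, always with the saddle point and the minima on both sides as optimised at B3LYP-D3(BJ)/def2-SVP, comes to 52.1 kcal/mol at B3LYP-D3(BJ)/def2-SVP, 49.3 kcal/mol at B3LYP/6-31G(d), 59.6 kcal/mol at M06-2X/6-31G(d), 57.4 kcal/mol at M06-2X/def2-TZVP, 59.0 kcal/mol at PBE0-D3(BJ)/def2-SVP and 58.1 kcal/mol at ωB97M-V/def2-TZVP.

That leaves our last question: what does each level give for the whole step, from the lactam to the isocyanate and the alkene? We go through the board once more in the same order. At the head we write a 16.7 kcal/mol reaction energy in electronic energy between the separate, relaxed molecules of the two sides at B3LYP-D3(BJ)/def2-SVP in the gas phase. Beneath it stands an 11.0 kcal/mol reaction energy in electronic energy between the separate, relaxed molecules of the two sides at B3LYP/6-31G(d)//B3LYP-D3(BJ)/def2-SVP in the gas phase. Then comes a 20.7 kcal/mol reaction energy in electronic energy between the separate, relaxed molecules of the two sides at M06-2X/6-31G(d)//B3LYP-D3(BJ)/def2-SVP in the gas phase. Next we note a 14.2 kcal/mol reaction energy in electronic energy between the separate, relaxed molecules of the two sides at M06-2X/def2-TZVP//B3LYP-D3(BJ)/def2-SVP in the gas phase. The following line carries a 25.5 kcal/mol reaction energy in electronic energy between the separate, relaxed molecules of the two sides at PBE0-D3(BJ)/def2-SVP//B3LYP-D3(BJ)/def2-SVP in the gas phase. The board closes with a 17.6 kcal/mol reaction energy in electronic energy between the separate, relaxed molecules of the two sides at ωB97M-V/def2-TZVP//B3LYP-D3(BJ)/def2-SVP in the gas phase.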